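`O=c1o[cH:9][cH:4][cH:2][cH:8]1.CCO[C:7](C)=[CH2:1]`

C8-C1 and C9-C7 are the two bonds to make in `O=c1o[cH:9][cH:4][cH:2][cH:8]1.CCO[C:7](C)=[CH2:1]>>CCO[C@@:7]1(C)[C@H:9]2OC(=O)[C@H:8]([CH:2]=[CH:4]2)[CH2:1]1`; the list of bonds to break is empty. The step drawn here, read from left to right, is a Diels-Alder reaction of a 2-pyrone with an alkene. The pyrone is a six-membered ring: ring oxygen, carbonyl carbon, then C8, C2, C4 and C9 back to the ring oxygen. Note to self: C8 is the carbon beside the carbonyl carbon, C9 the one beside the ring oxygen, and each of these four ring carbons carries one hydrogen. The drawing puts the double bonds at C8-C2 and C4-C9. The alkene has C1 as a methylene end, while C7 carries a methyl group and an ethoxy group. C8-C2 and C4-C9 each drop to a single bond, C1-C7 drops to a single bond, and C2-C4 rises to a double bond. New in the product is a six-membered carbon ring, C8, C2, C4, C9, C7 and C1, bridged across C8 and C9 by the carbonyl carbon and ring oxygen. C9 now bears hydrogen, ring oxygen, C4 and C7; C8 bears hydrogen, carbonyl carbon, C2 and C1; C7 bears methyl, ethoxy, C1 and C9. Both barriers are electronic energies in the gas phase, counted from the separated molecules, on geometries from B3LYP-D3(BJ)/def2-SVP. At M06-2X/def2-TZVP this step's barrier is 26.1 kcal/mol, at ωB97M-V/def2-TZVP 26.4 kcal/mol: a move by +0.3 kcal/mol. For that change the class's median is +0.1 kcal/mol over 180 steps computed alike; eight of ten lie between -0.3 kcal/mol and +0.4 kcal/mol; this step lies inside that span. The class's median move is small, +0.1 kcal/mol, so it is the allowance that counts; what carries over to a next step computed alike is the barrier at M06-2X/def2-TZVP plus the class's median, with an allowance of 0.4 kcal/mol, as an estimate of the barrier at ωB97M-V/def2-TZVP: the sum lay that near in eight of ten or more of the steps counted. 0.3 kcal/mol is this step's miss with nothing added, 0.2 kcal/mol its miss with the median added (26.1 kcal/mol gives 26.2 kcal/mol, against 26.4 kcal/mol at ωB97M-V/def2-TZVP); the second is within the allowance. None of the 180 steps counted is this step.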